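`C[C:8](C)=[C:5](O)/[CH:3]=[CH:1]\O`

Which ring of atoms do the bonds change in when this open-chain diene closes up?

Let us take it patiently, beginning with that ring: at the saddle point the reacting atoms C1, C3, C5 and C8 form a ring of four atoms, and the reaction as drawn is `C[C:8](C)=[C:5](O)/[CH:3]=[CH:1]\O>>C[C:8]1(C)[C:5](O)=[CH:3][CH:1]1O`. This step is classed by the bonds that change in it: a carbon-carbon bond forms, a carbon-carbon single bond becomes a double bond and two carbon-carbon double bonds become single bonds; the other members are steps that start from one molecule, taken from a public data set and computed anew, that share this pattern. Of a structure only the changing bonds, and which of them have an atom in common, decide on membership; 10 non-hydrogen atoms is the largest member's size.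

The reactant is an open-chain diene with four carbons in a row, C8, C5, C3 and C1, joined by the double bond C5-C8, the single bond C5-C3 and the double bond C1-C3. C8 bears two methyl groups, C5 bears a hydroxyl group, C3 bears one hydrogen, and C1 bears a hydroxyl group and one hydrogen. The two ends of that chain, C8 and C1, are the atoms that join: C8-C1 is the new bond. C5-C8 drops to a single bond, C1-C3 drops to a single bond, and C5-C3 rises to a double bond. The product is a cyclobutene, a four-membered carbon ring closed by C8-C1. Its double bond, C5-C3, now carries the hydroxyl group on C5, and C1 and C8 are saturated ring carbons.

In this class one molecule passes through the saddle point; its barriers here are measured from the minimum at the reactant end of the path, at B3LYP-D3(BJ)/def2-SVP, gas phase, on that level's own geometries and harmonic frequencies. To the electronic barrier is added the change in zero-point energy, the energy that a molecule's vibrations keep even at absolute zero. A correction of -1.4 kcal/mol leads from this step's barrier of 49.2 kcal/mol in electronic energy to 47.8 kcal/mol with zero-point energy. 344 steps counted for the class: a median correction of -1.3 kcal/mol, four in five between -1.8 kcal/mol and -0.8 kcal/mol; this step's correction lies inside that range. With 1.3 kcal/mol taken off, the electronic barrier met the barrier with zero-point energy within 0.5 kcal/mol in at least four of five counted steps; the same serves for a further step of the class. Here: 47.9 kcal/mol with the median correction, 47.8 kcal/mol by the calculation: 0.1 kcal/mol apart, inside the margin.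

How often such an estimate holds was counted on some computed cases of the class; for further cases it may hold less often.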